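Question: for the step `CC(=O)/C=C/[C@@]12O[C@@H](C[C@]1(C)O[C@@H]1O[C@H](CO)[C@@H](O)[C@H](O)[C@H]1O)[C@H]([OH:8])C2(C)C.Cn1cc[n+:9]([C:3](C)=O)c1.CC(C)C(=O)[O-:6]>>CC(=O)/C=C/[C@@]12O[C@@H](C[C@]1(C)O[C@@H]1O[C@H](CO)[C@@H](O)[C@H](O)[C@H]1O)[C@H]([O:8][C:3](C)=O)C2(C)C.CC(C)C(=O)[OH:6].Cn1cc[n:9]c1`, how high is the barrier, and how long are H8-O6 and C3-N9 in the transition state?

At first sight the forecaster thought that the acetyl carbon C3 should be very electrophilic and that the leaving group should be excellent. The forecaster had the drawings, the changing bonds, the method and what was asked, and no number. The forecaster concluded that the intrinsic barrier should be modest. The forecaster argued that the quaternary carbon next to the hydroxyl carbon would demand some reorganization at the approach to C3, and it concluded that the step would keep a real barrier.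

For the proton, the forecaster mistakenly argued that an alkoxide-like oxygen would be a poor species in the gas phase unless the proton had largely moved (losing the proton is what makes an alcohol oxygen alkoxide-like), and it thought that the carboxylate would be a strong base there. It expected H8 to lie mostly on O6 at the saddle point, with H8-O6 a little longer than a normal hydroxyl bond. The forecaster pictured the highest point near addition to the carbonyl, with C3 nearly tetrahedral. It expected such a species to have a long, weak bond to the cationic leaving group, and it judged that C3-N9 would be clearly stretched without being broken.

As drawn, the step is an acyl transfer from an acyl imidazolium ion to an alcohol, with a carboxylate taking the proton. In the reactants the substrate bears H8 on O8, the cation bears the acetyl group on N9, and the isobutyrate offers O6. In the products O8 bears the acetyl group, the former H8 sits on O6, and the methylimidazole ring is a neutral molecule. The remainder of the substrate stays as drawn on both sides.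

Behind energies and structures stands the neural network potential OrbMol v2. The potential was built to copy ωB97M-V with def2-TZVPD. A small network taught on like steps at the potential's target DFT level adjusted the electronic energies and left the geometries unchanged. Gas-phase electronic energy is meant, measured from the path's first minimum; in that minimum the molecules form one complex. The energy balance of the whole step is a reaction energy of -26.6 kcal/mol between the two end minima, the products staying together as one complex. For the climb, the computation shows an activation barrier of 11.3 kcal/mol. The blind guess of 12.0 kcal/mol for the barrier was 0.7 kcal/mol too high. A single arrangement and conformer of the partners was followed, and a lower one may exist.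

Now the structure of the saddle point. Bond orders are Wiberg values, taken from GFN2-xTB. Around O8 the computed structure has O8-C3 with a bond order of 0.47 at the saddle point and O8-H8 with a bond order of 0.45. The bonds at O6 and N9 show H8-O6 with a bond order of 0.38 and C3-N9 with a bond order of 0.78.

The lengths come next. The alcohol oxygen and the acetyl carbon stand with O8-C3 at 1.79 Å at the saddle and O8-C3 at 1.34 Å at the product end of the path. The hydroxyl group of the substrate shows O8-H8 of length 0.99 Å at the path's reactant end and O8-H8 at 1.18 Å in the transition state. On the receiving carboxylate oxygen the computed values are H8-O6 at 1.02 Å in the path's last minimum and H8-O6 at 1.25 Å at the saddle. The forecast of 1.10 Å for H8-O6 came out 0.15 Å too short. The leaving group remains to be read, and its bond shows a C3-N9 separation of 1.45 Å at the reactant end of the path and C3-N9 at 1.54 Å at the saddle point. The forecast of 1.70 Å for C3-N9 proved 0.16 Å too long. Electronic energies contain no zero-point energy, and a hydrogen moves in this step. Not drawn is a hydrogen bond at the end, from the former H8 to N9. A hydrogen bond that is not drawn joins a hydroxyl hydrogen that stays on its atom to an oxygen (two bonds from O6) at all three points. The drawing leaves out a hydrogen bond from another hydroxyl hydrogen that stays on its atom to an oxygen (two bonds from O6), present at all three points. The path ends with the imidazole off the carbon, and a shallow adduct in between cannot be ruled out at the reference level.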